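`F/[CH:6]=[CH:7]/[CH:9]=[CH2:8].O=C1N(C2CC2)C(=O)[CH:5]=[CH:2]1`

The forecaster thought at once of a cycloaddition in which a four-carbon chain of alternating double bonds closes onto the ring double bond of an imide. The drawn structures show what has to happen. One molecule is an open chain, C6 to C7 to C9 to C8, with a fluorine on C6 and a plain methylene group at C8. The other is a five-membered imide ring with a cyclopropyl group on nitrogen and a double bond flanked by two carbonyl groups. To fix the names, partner A is `[CH2:8]=[CH:9]/[CH:7]=[CH:6]/F`, which bears C6, C7, C8 and C9, and partner B is `O=C1[CH:2]=[CH:5]C(=O)N1C1CC1`, which bears C2 and C5. C8-C2 forms and C6-C5 forms, C9-C7 rises to a double bond, C6-C7, C8-C9 and C2-C5 drop to single bonds, and a new six-membered ring ends up fused to the imide.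

The forecaster reasoned that the two carbonyl groups next to C2 and C5 would make the imide hungry for electrons. It expected the electrons to flow from the chain into the imide, and it expected the climb to cost less than with a plain alkene. The forecaster judged that the fluorine would push and pull on the chain at once, so that the chain's reactivity should stay close to that of the parent without fluorine. The forecaster reasoned that the barrier should therefore lie close to that of the parent chain with this imide.

On the geometry, the forecaster thought that the carbon bearing fluorine would be the more encumbered and the more polarised terminus. It expected C6-C5 to be the longer contact at the saddle point, while C8 should close on C2 more tightly. The forecaster assumed that the asymmetry would come from the chain alone, since the imide should offer two equal carbons. The forecaster pictured long forming bonds and double bonds only partly shifted, and it expected a strong release of energy on ring closure, so the saddle point should come early on the path.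

Now to the optimised saddle point, where the reacting atoms form a ring of six atoms in the endo arrangement. For the methylene carbon the structure has a C8-C2 distance of 2.22 Å at the transition state. The forecast of 2.16 Å for C8-C2 was 0.06 Å too short, which counts as a hit. For the carbon that carries the fluorine there is a C6-C5 distance of 2.32 Å. On this second contact, the forecast of 2.36 Å for C6-C5 was 0.04 Å too long, which counts as a hit.

The next question is how far the bonding has come at that point. A word on definitions: charges are IAO charges and bond orders are Wiberg bond orders in the IAO basis, at B3LYP-D3(BJ)/def2-SVP. Among the forming bonds the calculation finds C8-C2 with a bond order of 0.35 at the transition state and C6-C5 with a bond order of 0.28. Over the pair, the two forming bonds have made 31% of their change in bond order on average. As for where the saddle point lies on the path, the blind forecast that the transition state would be early holds: the saddle point is early. The flow of electrons between the two molecules can be read too: partner A has given up 0.15 e of charge at the transition state, and partner B has taken up 0.15 e of charge at the transition state.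

What remains is the height of the climb. The convention comes before any energy: the level is ωB97X-D/def2-SVP//B3LYP-D3(BJ)/def2-SVP in the gas phase and the energies are given in electronic energy, unless something else is named; a barrier is counted from the separated molecules. Ring closure comes with a reaction energy of -56.0 kcal/mol in electronic energy between the separate, relaxed molecules of the two sides at ωB97X-D/def2-SVP//B3LYP-D3(BJ)/def2-SVP in the gas phase. The geometry method by itself yields a barrier in electronic energy above the separated molecules at B3LYP-D3(BJ)/def2-SVP in the gas phase that comes to 5.6 kcal/mol. That figure can be taken apart, and the 17.7 kcal/mol of electronic energy to distort partner A, the 8.0 kcal/mol of electronic energy to distort partner B and the electronic interaction energy of -20.1 kcal/mol between them add up to the barrier of 5.6 kcal/mol in electronic energy above the separated molecules at B3LYP-D3(BJ)/def2-SVP in the gas phase. With the energy refined on the same geometry, the step has a barrier in electronic energy above the separated molecules at ωB97X-D/def2-SVP//B3LYP-D3(BJ)/def2-SVP in the gas phase that comes to 9.8 kcal/mol. Against that value, the blind forecast of 16.0 kcal/mol for the barrier in electronic energy above the separated molecules at ωB97X-D/def2-SVP//B3LYP-D3(BJ)/def2-SVP in the gas phase was 6.2 kcal/mol too high. With the geometries unchanged, a better level, ωB97M-V/def2-TZVP, gives this step a barrier of 12.5 kcal/mol and a reaction energy of -49.3 kcal/mol.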